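`COc1ccccc1[C@:8]1(C(F)(F)F)[CH2:3][C:9](=O)[O:1]1`

Start at C8 of the beta-lactone `COc1ccccc1[C@:8]1(C(F)(F)F)[CH2:3][C:9](=O)[O:1]1`: this ring carbon carries a trifluoromethyl group and an aromatic ring, and that aromatic ring has a methoxy group at the ortho position, on the carbon next to the one bonded to C8. With O1 and C3 as its two ring neighbours, C8 holds four different groups, and it is drawn as a stereocentre of defined configuration. On one side of C8 stands C3, a methylene group with two hydrogens and no other substituent. C3 is joined to C9, the carbonyl carbon, which holds its carbonyl oxygen and the ring oxygen O1. O1 closes the ring back to C8, so the ring has four members: C8, C3, C9 and O1. The reaction as drawn is `COc1ccccc1[C@:8]1(C(F)(F)F)[CH2:3][C:9](=O)[O:1]1>>COc1ccccc1[C:8](C(F)(F)F)=[CH2:3].O=[C:9]=[O:1]`. The step drawn here, read from left to right, is a loss of carbon dioxide from a beta-lactone ([2+2] cycloreversion to an alkene). Of the four ring bonds, two break: C3-C9 and C8-O1. The remaining two stay, and each rises to a double bond: C3-C8 and O1-C9. One molecule goes in and two come out, with no other reagent drawn. The alkene `[CH2:3]=[C:8](c1ccccc1OC)C(F)(F)F` holds the new double bond between C8 and C3: C8 keeps the trifluoromethyl group and the aromatic ring with its methoxy group, C3 is now a methylene end, and the stereocentre at C8 is gone. Carbon dioxide `O=[C:9]=[O:1]` is the other fragment, C9 with its two oxygens, O1 among them. Counted from the reactant at its lowest located minimum: electronic energies, gas phase, geometries from B3LYP-D3(BJ)/def2-SVP throughout. 35.4 kcal/mol at B3LYP-D3(BJ)/def2-SVP, 33.0 kcal/mol at B3LYP-D3(BJ)/def2-TZVP: this step's barrier moves by -2.4 kcal/mol between the two. Eight of ten of the 166 steps of its class computed alike show a move between -3.9 kcal/mol and -2.3 kcal/mol, with a median of -3.1 kcal/mol: this step lies inside that span. The barrier at B3LYP-D3(BJ)/def2-SVP with the class's median added came within 0.8 kcal/mol of the barrier at B3LYP-D3(BJ)/def2-TZVP in eight of ten or more of these steps: allow for as much on a next step of the class. Tried on this step: 32.3 kcal/mol expected, 33.0 kcal/mol found at B3LYP-D3(BJ)/def2-TZVP: off by 0.7 kcal/mol, inside the allowance. This step's barrier is better taken from ωB97M-V/def2-TZVP, which on the same geometries gives 44.4 kcal/mol.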